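What does this step do at its labelled atoms, and what margin belongs on a further step of its class? The groups on and next to the reacting atoms are read off the reaction as drawn: `COB(OC)[C@@H]1[C@@H](C)[C@H:9]2[CH:2]=[CH:7][C@@H:6]1[C:1](=O)[O:8]2>>O=[C:1]=[O:8].COB(OC)[C@@H]1[C@@H](C)[CH:9]=[CH:2][CH:7]=[CH:6]1`. As drawn, from left to right, this step is a retro-Diels-Alder loss of carbon dioxide from the bicyclic adduct of a 2-pyrone and an alkene.

The reactant is a bicyclic lactone with bridgeheads C6 and C9, each bearing one hydrogen. C9 carries the ring oxygen O8, and C6 carries the carbonyl carbon C1, which holds O8 and a second oxygen. Next to C6 stands a ring carbon with a dimethoxyboryl group, next to C9 stands a ring carbon with a methyl group, and these two substituted carbons are bonded to each other. The third bridge is the double bond C7-C2, with C7 on C6 and C2 on C9.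

On the product side, C6-C1 breaks and C9-O8 breaks, and the bridge of C1 and O8 leaves as carbon dioxide. In that molecule, O8-C1 rises to a double bond, and C1 has two oxygen partners and no carbon partner. In the ring that remains, C7-C2 drops to a single bond, while C6-C7 rises to a double bond and C2-C9 rises to a double bond. The organic product is a six-membered carbon ring with two double bonds joined by one single bond, and with a dimethoxyboryl group and a methyl group on neighbouring ring carbons. C6, a stereocentre in the reactant, is an alkene carbon in the product, bonded to the boron-bearing carbon. C9, also a stereocentre in the reactant, is an alkene carbon bonded to the methyl-bearing carbon. The drawing has no new connection between atoms that are unbonded in the reactant.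

All energies are electronic energies in the gas phase; a reaction energy is the difference between the separate, relaxed molecules of the two sides; both levels are run on one set of geometries, from B3LYP-D3(BJ)/def2-SVP. At B3LYP/def2-SVP this step's reaction energy is -8.1 kcal/mol; at B3LYP-D3(BJ)/def2-SVP it is -1.6 kcal/mol; the shift is +6.5 kcal/mol. In this class, with 384 steps counted, the shift has a median of +6.2 kcal/mol, eight of ten from +5.5 kcal/mol to +7.2 kcal/mol; among those counted, this step lies inside that span. Given a further step of the class, add 6.2 kcal/mol to the value at B3LYP/def2-SVP, and the result estimates that step's reaction energy at B3LYP-D3(BJ)/def2-SVP, with a margin of 1.0 kcal/mol, that span's farthest reach from its median; such a margin covers the move from one level to the other and says nothing of the error left at the second. Applied to this step, the rule turns -8.1 kcal/mol into -1.9 kcal/mol (plus 6.2 kcal/mol); the calculation at B3LYP-D3(BJ)/def2-SVP has -1.6 kcal/mol, a gap of 0.3 kcal/mol, inside the margin.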